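What could the forecaster see? The structures, the bonds that change, the level and the medium. What could it not see? Any number of the calculation. I start from the same place and set the reaction down: `[H]/[N:8]=[CH:9]\CN.C[CH:1](C)[CH3:4]>>C[C:1](C)=[CH2:4].NC[CH2:9][NH2:8]`.

Partner A is `C[CH:1](C)[CH3:4]`, which bears C1, H1, C4 and H4, and partner B is `[H]/[N:8]=[CH:9]\CN`, which bears N8 and C9. I read the atoms one at a time. C1 carries H1, two methyl groups and C4. C4 is itself a methyl carbon, and H4 is one of its hydrogens. On the other molecule, C9 carries a hydrogen and an aminomethyl group. N8 is doubly bonded to C9 and carries one hydrogen.

Now I follow the two moving hydrogens. H1 leaves C1 and lands on C9. H4 leaves C4 and lands on N8. I write that out bond by bond. C1-H1 breaks and H1-C9 forms. C4-H4 breaks and H4-N8 forms. C1-C4 rises to a double bond. C9-N8 drops to a single bond. Two bonds form and two break. At the transition state the reacting atoms form a ring of six atoms: C1, H1, C9, N8, H4 and C4.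

Next comes the forecaster's reasoning. The forecaster reasoned that no polar catalyst would assist. It reasoned that both carbon-hydrogen bonds would have to be largely broken at once. The forecaster concluded that the transfer would be intrinsically costly. It guessed a figure for the barrier from these thoughts. The forecaster expected C1-H1 and C4-H4 to be stretched to a similar degree. It expected H1-C9 to be partly made to a similar degree as well. The forecaster pictured the change as roughly synchronous. It expected a central transition state.

Now the calculation. I begin with the form of the path. The path has a single stage.

I go to the forming bond on carbon. I fix its final value before anything else. The path ends with H1-C9 at 1.12 Å at the product end of the path. The optimised structure has H1-C9 at 1.37 Å at the transition state. The forecast of 1.42 Å for H1-C9 was 0.05 Å too long, which counts as a hit.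

I turn to the methyl carbon and the hydrogen it gives away. The path opens with C4-H4 at 1.10 Å at the reactant end of the path. Then comes C4-H4 at 1.42 Å at the transition state. The forecast of 1.38 Å for C4-H4 was 0.04 Å too short, which counts as a hit.

Two bonds of the ring remain. The structure carries C1-H1 at 1.35 Å and H4-N8 at 1.25 Å. I set the two breaking bonds side by side. C4-H4 at the transition state, 1.42 Å, is longer than C1-H1, 1.35 Å.

Lengths of different bonds are awkward to compare. I want one measure for all of them. For it, charges are IAO charges and bond orders are Wiberg bond orders in the IAO basis, at B3LYP-D3(BJ)/def2-SVP. I take the breaking pair. The structure shows C1-H1 with a bond order of 0.48 at the transition state and C4-H4 with a bond order of 0.41. Along the path C4-H4 and C1-H1 change together. I take the forming pair. Here I find H1-C9 with a bond order of 0.45 at the transition state and H4-N8 with a bond order of 0.51. Along the path H4-N8 and H1-C9 change together. The two bonds between heavy atoms come along as well, with C1-C4 with a bond order of 1.29 at the transition state and C9-N8 with a bond order of 1.36.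

How far has each bond moved from where it started? I go through them in turn. C1-H1 has made 49% of its change in bond order, and C4-H4 has made 57% of its change in bond order. H1-C9 has made 48% of its change in bond order, and H4-N8 has made 55% of its change in bond order. On average the four forming and breaking bonds stand at 52% of their change in bond order. The blind forecast that the transition state would be central holds: the transition state is central.

Does charge cross between the two molecules on the way up? I check that before I leave the geometry. Partner A has given up 0.14 e of charge at the transition state, and partner B has taken up 0.14 e of charge at the transition state.

Now the energy, which I have kept for the end. The level is ωB97M-V/def2-TZVP//B3LYP-D3(BJ)/def2-SVP in the gas phase and the energies are given in electronic energy, unless something else is named; a barrier is counted from the separated molecules. I compare the two sides of the step. For them I take a 5.3 kcal/mol reaction energy in electronic energy between the separate, relaxed molecules of the two sides at ωB97M-V/def2-TZVP//B3LYP-D3(BJ)/def2-SVP in the gas phase.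

Then I split the climb into what each partner pays and what their contact returns. The 53.8 kcal/mol of electronic energy to distort partner A, the 14.0 kcal/mol of electronic energy to distort partner B and the electronic interaction energy of -25.2 kcal/mol between them add up to the barrier of 42.6 kcal/mol in electronic energy above the separated molecules at B3LYP-D3(BJ)/def2-SVP in the gas phase. I compare the two payments. The electronic distortion energy of partner B at B3LYP-D3(BJ)/def2-SVP in the gas phase, 14.0 kcal/mol, is smaller than that of partner A, 53.8 kcal/mol.

One question is left: how high does the step stand? The calculation gives a barrier of 52.2 kcal/mol in electronic energy above the separated molecules at ωB97M-V/def2-TZVP//B3LYP-D3(BJ)/def2-SVP in the gas phase. The blind forecast of 48.0 kcal/mol for the barrier in electronic energy above the separated molecules at ωB97M-V/def2-TZVP//B3LYP-D3(BJ)/def2-SVP in the gas phase was 4.2 kcal/mol too low.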